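I read the groups off the drawing: `O=[C:3]1[CH:2]=[C:5](F)[C@H:7]1Cl>>O=[C:3]=[CH:2]/[C:5](F)=[CH:7]/Cl`. The left side is a four-membered ring. Its atoms are C3, C2, C5 and C7. C3 carries the carbonyl oxygen. C2 carries one hydrogen. C5 carries fluorine. C7 carries chlorine and one hydrogen, and it is the stereocentre. So every ring atom has its own group, and the two halogens sit on neighbouring atoms.

Now I compare left and right. The same atoms stand on both sides. Neither hydrogen moves, and neither halogen leaves its carbon. On the left, C3 has two ring neighbours, C2 and C7. On the right, it keeps only C2. So C3-C7 breaks, and the ring is gone. The chain now runs from the oxygen through C3, C2 and C5 to C7. C3-C2 rises to a double bond. C2-C5 drops to a single bond. C5-C7 rises to a double bond. The carbon-oxygen bond is drawn double on both sides. On the right, the chlorine stands trans to C2 across the new double bond.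

The step drawn here, read from left to right, is an electrocyclic ring opening of a cyclobutenone to a vinylketene.

What should these structures lead one to expect? The forecaster pictured a single pericyclic event with no intermediate. The forecaster reasoned that the bond breaking and the rotation would run in concert, with one saddle and no shoulder. The forecaster thought the chlorine on C7 would rotate outward. It reasoned that a halogen with lone pairs would donate into the breaking bond and ease the transition state. The fluorine on C5 should stay mostly on the sidelines. The forecaster argued that the partial loss of a strong bond would oppose the opening, since the new pi system would still be incomplete. With the outward donor, one would expect a barrier somewhat below that of a bare cyclobutenone. The forecaster assumed the two ends would be close in energy. It concluded that the transition state would lie about midway along the path, with the new pi system only partly formed.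

Now I walk the path. I commit to one marker, the ring bond that must go. I need the conventions in place before any number.

Energies are given in electronic energy at B3LYP-D3(BJ)/def2-SVP in the gas phase, unless something else is named, and a barrier is counted from the minimum at the reactant end of the path. Bond orders are Wiberg bond orders in the IAO basis and charges are IAO charges.

I begin near the start of the stretch and read the marker there. At 1% of the stretch of the path in which the bonds change the electronic energy at B3LYP-D3(BJ)/def2-SVP in the gas phase is 5.6 kcal/mol above the minimum at the reactant end of the path, with C3-C7 at 1.64 Å (bond order 0.83).

Next question: where along the stretch is the saddle? The transition state lies at 61% of the stretch of the path in which the bonds change. The bond I am following gives a second position to set beside it. C3-C7 is half changed at 57% of that stretch. The blind forecast that the transition state would be central holds: judged by how far the bond changes have come, the transition state is central.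

How high is that saddle? The calculation finds a barrier in electronic energy above the minimum at the reactant end of the path at B3LYP-D3(BJ)/def2-SVP in the gas phase that comes to 19.8 kcal/mol. Beside it stands a barrier in electronic energy above the minimum at the reactant end of the path at ωB97M-V/def2-TZVP//B3LYP-D3(BJ)/def2-SVP in the gas phase that comes to 23.0 kcal/mol. On the height, the blind forecast of 26.0 kcal/mol for the barrier in electronic energy above the minimum at the reactant end of the path at B3LYP-D3(BJ)/def2-SVP in the gas phase was 6.2 kcal/mol too high.

And how many stages does the path have? The blind forecast that the path would run in one stage holds: the path has a single stage.

I step over to the far side of the saddle. The same ring bond stays my marker. At 97% of the stretch of the path in which the bonds change the electronic energy at B3LYP-D3(BJ)/def2-SVP in the gas phase is 10.0 kcal/mol above the minimum at the reactant end of the path, with C3-C7 at 2.52 Å (bond order 0.09).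

The point at 97% of that stretch is not the path's end: its energy stands 12.2 kcal/mol above the minimum at the product end of the path. The step has a reaction energy in electronic energy between the minima at the two ends of the path at B3LYP-D3(BJ)/def2-SVP in the gas phase that comes to -2.2 kcal/mol.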